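`CS[C:3]([O:7][CH2:5][C:8](F)=[CH2:1])=[S:4]`

S4-C1 and O7-C5 are the two bonds at stake in `CS[C:3]([O:7][CH2:5][C:8](F)=[CH2:1])=[S:4]>>CS[C:3](=[O:7])[S:4][CH2:1][C:8](F)=[CH2:5]`. The starting material is a xanthate. Its central carbon, C3, carries a methylthio group, the double-bonded sulfur S4 and the oxygen O7. From O7 an allyl chain runs out: the methylene carbon C5, the middle carbon C8 with its fluorine, and the terminal methylene carbon C1, joined to C8 by a double bond. In the reaction the new bond S4-C1 forms between the sulfur and the terminal carbon, and O7-C5 breaks at the oxygen end of the chain. C3-O7 rises to a double bond and S4-C3 drops to a single bond. Along the chain, C5-C8 rises to a double bond and C8-C1 drops to a single bond. The product is a dithiocarbonate: C3 now bears a carbonyl oxygen and two sulfurs, S4 bears the allyl chain through C1, and C5 is the new terminal methylene carbon.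

A card (the numbers of one class's reactions, counted together) of this reaction's class rests on 40 reactions that we have computed ourselves; each is, as drawn, a [3,3] rearrangement of an O-allylic thiono compound to the S-allylic thiolo compound, drawn as one step; all of them start from an O-allylic S-methyl xanthate, N,N-dimethylthionocarbamate, O-methyl thionocarbonate or thionoester, and bear on the allyl part no group, one group on the middle carbon, or two methyl groups on the carbon that bears oxygen or the far end carbon; of each the card counts the path that passes through a boat-shaped saddle point. At ωB97M-V/def2-TZVP//B3LYP-D3(BJ)/def2-SVP in the gas phase, all energies are electronic; a barrier counts from the minimum at the reactant end of the path. Eight of ten barriers of the card lie between 26.7 kcal/mol and 34.3 kcal/mol; the median is 31.5 kcal/mol. As an estimate for a member left out, the median of the others has a mean absolute error of 2.1 kcal/mol; for 65% of the members it lies within two kcal/mol. The card's estimate for this reaction, made without it, comes to 31.5 kcal/mol. 34.4 kcal/mol is the barrier from this reaction's own calculation. The range of eight in ten of the card's barriers has this one at its upper edge, within 0.1 kcal/mol of that end. At 2.9 kcal/mol too low, the estimate's miss is larger than the card's mean error of 2.1 kcal/mol. At the saddle point, the card has S4-C1 between 2.43 Å and 2.67 Å in eight of ten reactions and estimates 2.58 Å; calculated: 2.57 Å; the card has O7-C5 between 1.83 Å and 1.94 Å in eight of ten reactions and estimates 1.90 Å; calculated: 1.90 Å.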